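Let us write down the bonds that have to change, straight from the board: `C[C@@H:6]1[CH:1]=[C:5](c2ccccn2)[CH2:9][S:7]1(=O)=O>>C/[CH:6]=[CH:1]/[C:5](c1ccccn1)=[CH2:9].O=[S:7]=O`. C6-S7 and C9-S7 break, and S7 leaves with its two oxygens. C6-C1 rises to a double bond and C5-C9 rises to a double bond, while C1-C5 drops to a single bond. The ring as drawn has five atoms: S7, C6, C1, C5 and C9. C6 carries a methyl group and C5 carries a pyridine ring. The step drawn here, read from left to right, is a cheletropic loss of sulfur dioxide from a 3-sulfolene to a diene.

We have one saddle point here, and the minima on both sides of it, all optimised at B3LYP-D3(BJ)/def2-SVP in gas phase. Every other level is a single point on those geometries. How high is the barrier at each level? How far does the number differ from one level to another? And what does the reaction energy come to?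

Our convention for the board: the level is B3LYP-D3(BJ)/def2-SVP in the gas phase and the energies are given in electronic energy, unless something else is named; a barrier is counted from the reactant at its lowest located minimum.

We hold the geometries still and take the shifts before the barriers. We begin with the level that shares its basis set with the geometry's own. Set against B3LYP-D3(BJ)/def2-SVP, B3LYP/def2-SVP//B3LYP-D3(BJ)/def2-SVP moves the barrier, counted from the reactant at its lowest located minimum, by 0.7 kcal/mol, which counts as about the same, both in electronic energy in the gas phase. Now we take M06-2X/6-31G(d). Set against B3LYP-D3(BJ)/def2-SVP, M06-2X/6-31G(d)//B3LYP-D3(BJ)/def2-SVP raises the barrier, counted from the reactant at its lowest located minimum, by 10.9 kcal/mol, both in electronic energy in the gas phase. Then the basis set changes, and we take M06-2X/6-311+G(d,p). Set against B3LYP-D3(BJ)/def2-SVP, M06-2X/6-311+G(d,p)//B3LYP-D3(BJ)/def2-SVP raises the barrier, counted from the reactant at its lowest located minimum, by 8.8 kcal/mol, both in electronic energy in the gas phase.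

Now the barriers themselves, in the same order, and we start with the entry for the geometry's own level. The step faces a barrier of 19.8 kcal/mol in electronic energy above the reactant at its lowest located minimum at B3LYP-D3(BJ)/def2-SVP in the gas phase. Next on the board we write a barrier of 19.1 kcal/mol in electronic energy above the reactant at its lowest located minimum at B3LYP/def2-SVP//B3LYP-D3(BJ)/def2-SVP in the gas phase. Beside it goes a barrier of 30.6 kcal/mol in electronic energy above the reactant at its lowest located minimum at M06-2X/6-31G(d)//B3LYP-D3(BJ)/def2-SVP in the gas phase. The closing entry is a barrier of 28.6 kcal/mol in electronic energy above the reactant at its lowest located minimum at M06-2X/6-311+G(d,p)//B3LYP-D3(BJ)/def2-SVP in the gas phase.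

Then the two ends of the step, with the ring on one side of the arrow and the diene and sulfur dioxide on the other. We take the levels in the same order again. The calculation finds a 13.0 kcal/mol reaction energy in electronic energy between the separate, relaxed molecules of the two sides at B3LYP-D3(BJ)/def2-SVP in the gas phase. The next entry is a 5.6 kcal/mol reaction energy in electronic energy between the separate, relaxed molecules of the two sides at B3LYP/def2-SVP//B3LYP-D3(BJ)/def2-SVP in the gas phase. Under it we write a 19.8 kcal/mol reaction energy in electronic energy between the separate, relaxed molecules of the two sides at M06-2X/6-31G(d)//B3LYP-D3(BJ)/def2-SVP in the gas phase. The column closes with a 17.7 kcal/mol reaction energy in electronic energy between the separate, relaxed molecules of the two sides at M06-2X/6-311+G(d,p)//B3LYP-D3(BJ)/def2-SVP in the gas phase.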